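`C[S@@:6](=[O:1])[C:9](C)(CCC=O)[CH3:4]`

Notes for later, starting from the drawing. S6 carries a methyl group and O1, and it is a stereocentre as drawn. Its third neighbour is C9, which holds S6 and three carbon groups: a methyl group, C4, a second methyl group that bears H4, and a chain of two methylene groups ending in an aldehyde. No bond of the aldehyde changes in the drawing.

The whole step as drawn: `C[S@@:6](=[O:1])[C:9](C)(CCC=O)[CH3:4]>>C[S:6][OH:1].C[C:9](CCC=O)=[CH2:4]`. As drawn, from left to right, this step is a sulfoxide syn elimination.

Now the bookkeeping across the arrow. H4-O1 forms. H4-C4 breaks. C9-S6 breaks. That makes one new bond and two lost ones, in the same step. C4-C9 rises to a double bond, so the carbon side leaves as an alkene: C9 keeps its methyl group and the chain, and C4 is now a terminal methylene. O1 is drawn double to S6 on the left and single on the right, where it holds the former H4, and S6 keeps its methyl group. The two products are `CSO` and `C=C(C)CCC=O`.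

Two conventions for everything below. Energies are given in electronic energy at B3LYP-D3(BJ)/def2-SVP in the gas phase and a barrier is counted from the minimum at the reactant end of the path, unless something else is named. The bond orders are of Wiberg's kind, in the IAO basis.

Keep an eye on H4-O1 and C9-S6 along the way. Taking these two in the calculation, at 24% of the stretch of the path in which the bonds change, the electronic energy at B3LYP-D3(BJ)/def2-SVP in the gas phase is 10.8 kcal/mol above the minimum at the reactant end of the path, with H4-O1 at 1.87 Å (bond order 0.08), H4-C4 at 1.11 Å (0.87), C9-S6 at 2.21 Å (0.65).

Where does the transition state lie? The transition state is reached at 58% of the stretch of the path in which the bonds change. How high does that saddle point stand? The calculation gives a barrier that comes to 21.7 kcal/mol above the minimum at the reactant end of the path, in electronic energy at B3LYP-D3(BJ)/def2-SVP in the gas phase. Beside it stands a barrier that comes to 34.2 kcal/mol above the minimum at the reactant end of the path, in electronic energy at ωB97M-V/def2-TZVP//B3LYP-D3(BJ)/def2-SVP in the gas phase.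

Do H4-C4 and H4-O1 change together or one after the other? Along the path H4-C4 and H4-O1 change together. At the transition state, which of these two has come further? At the transition state, H4-C4 and H4-O1 are about equally far along. At which point of the stretch is C9-S6 half changed? C9-S6 is half changed at 55% of the stretch of the path in which the bonds change. How far have the three bonds gone at the transition state, taken as a group? At the transition state the three forming and breaking bonds stand, on average, at 51% of their change in bond order; under 40% counts as early and over 60% as late, so it is central; the per cent of the stretch measures something else, the place on the way. The path has a single stage.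

For H4-O1, H4-C4 and C9-S6 again, at 98% of the stretch of the path in which the bonds change, the electronic energy at B3LYP-D3(BJ)/def2-SVP in the gas phase is 7.4 kcal/mol above the minimum at the reactant end of the path, with H4-O1 at 0.99 Å (bond order 0.78), H4-C4 at 1.89 Å (0.08), C9-S6 at 2.85 Å (0.06).

From the point at 98% of that stretch the energy has 4.7 kcal/mol yet to fall to the minimum at the product end of the path. Computed, the step has a reaction energy that comes to 2.7 kcal/mol between the minima at the two ends of the path, in electronic energy at B3LYP-D3(BJ)/def2-SVP in the gas phase. Oxidised sulfur needs a larger basis than def2-SVP. On the same geometries the more reliable ωB97M-V/def2-TZVP gives this step a reaction energy of +11.1 kcal/mol.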